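`C[N:6]([CH2:3][CH:1]=[CH2:5])[C:7](c1ccc([N+](=O)[O-])cc1)=[CH2:9]`

The ring in which the bonds change has six atoms, C9, C7, N6, C3, C1 and C5, and the reaction as drawn shows them: `C[N:6]([CH2:3][CH:1]=[CH2:5])[C:7](c1ccc([N+](=O)[O-])cc1)=[CH2:9]>>C/[N:6]=[C:7](/c1ccc([N+](=O)[O-])cc1)[CH2:9][CH2:5][CH:1]=[CH2:3]`. On the left, N6 carries a methyl group, the allyl chain through C3, and C7, which bears the nitrophenyl ring and the double bond to C9. C9-C5 forms and N6-C3 breaks. C7-N6 rises to a double bond, C3-C1 rises to a double bond, C9-C7 drops to a single bond and C1-C5 drops to a single bond. At the saddle point the six atoms lie in a chair. As drawn, from left to right, this step is a Claisen-type [3,3]-sigmatropic rearrangement of an allyl vinyl or allyl aryl ether, sulfide or amine.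

How high is the climb to that saddle point? And does the answer stay put when the kind of energy or the level of theory changes? A figure means little until its setting is known. The setting, unless another is named: electronic energy, ωB97M-V/def2-TZVP//B3LYP-D3(BJ)/def2-SVP, the gas phase, with a barrier measured from the reactant at its lowest located minimum. For the bare climb, the calculation finds a 37.0 kcal/mol barrier in electronic energy above the reactant at its lowest located minimum at ωB97M-V/def2-TZVP//B3LYP-D3(BJ)/def2-SVP in the gas phase.

What happens once the vibrations enter? Zero-point energy brings a 36.1 kcal/mol barrier in electronic energy with zero-point energy above the reactant at its lowest located minimum at ωB97M-V/def2-TZVP//B3LYP-D3(BJ)/def2-SVP in the gas phase. The next question concerns enthalpy, and the answer is a 35.5 kcal/mol barrier in enthalpy above the reactant at its lowest located minimum at ωB97M-V/def2-TZVP//B3LYP-D3(BJ)/def2-SVP in the gas phase. What does the enthalpy step look like at the level of the geometry itself? Going from electronic energy to enthalpy at B3LYP-D3(BJ)/def2-SVP in the gas phase lowers the barrier, counted from the reactant at its lowest located minimum, by 1.5 kcal/mol. For free energy, the computed value is a 37.5 kcal/mol barrier in free energy (harmonic, 1 atm) above the reactant at its lowest located minimum at ωB97M-V/def2-TZVP//B3LYP-D3(BJ)/def2-SVP in the gas phase. The harmonic treatment is itself a choice. The treatment of low modes after Grimme gives each vibration an entropy between that of a harmonic oscillator and that of a free rotor, closer to the rotor the softer the vibration, while zero-point energy and enthalpy stay harmonic. With that treatment the calculation arrives at a 36.9 kcal/mol barrier in free energy (low modes after Grimme, 1 atm) above the reactant at its lowest located minimum at ωB97M-V/def2-TZVP//B3LYP-D3(BJ)/def2-SVP in the gas phase. The standard state remains to be asked about. The harmonic route then yields a 37.5 kcal/mol barrier in free energy (harmonic, 1 M) above the reactant at its lowest located minimum at ωB97M-V/def2-TZVP//B3LYP-D3(BJ)/def2-SVP in the gas phase, and the route after Grimme yields a 36.9 kcal/mol barrier in free energy (low modes after Grimme, 1 M) above the reactant at its lowest located minimum at ωB97M-V/def2-TZVP//B3LYP-D3(BJ)/def2-SVP in the gas phase.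

And the level of theory? Keeping the structures of the saddle point and of the minima on both sides as B3LYP-D3(BJ)/def2-SVP gave them, the barrier in electronic energy above the reactant at its lowest located minimum in the gas phase is 32.6 kcal/mol at B3LYP-D3(BJ)/def2-SVP, 30.3 kcal/mol at B3LYP-D3(BJ)/6-31G(d), 37.7 kcal/mol at ωB97X-D/6-311+G(d,p) and 37.0 kcal/mol at ωB97M-V/def2-TZVP. Each of these needs checking against the level that supplied the geometries. On one side, going from B3LYP-D3(BJ)/def2-SVP to B3LYP-D3(BJ)/6-31G(d)//B3LYP-D3(BJ)/def2-SVP, in electronic energy in the gas phase, lowers the barrier, counted from the reactant at its lowest located minimum, by 2.3 kcal/mol. On the other, going from B3LYP-D3(BJ)/def2-SVP to ωB97X-D/6-311+G(d,p)//B3LYP-D3(BJ)/def2-SVP, in electronic energy in the gas phase, raises the barrier, counted from the reactant at its lowest located minimum, by 5.1 kcal/mol.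

Where does the step lead? The step shows a reaction energy of -6.4 kcal/mol in electronic energy between the minima at the two ends of the path at B3LYP-D3(BJ)/def2-SVP in the gas phase. The step has a reaction energy of -6.6 kcal/mol in electronic energy between the minima at the two ends of the path at ωB97M-V/def2-TZVP//B3LYP-D3(BJ)/def2-SVP in the gas phase.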